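Which bonds have to be made and broken, by their labels, in `C[CH3:6].C[C@H:3]1N[C@@H](N)C[O:5]1>>C[CH2:6][CH:3](C)NC(N)C[OH:5]`? In this step a carbon-carbon bond forms, a hydrogen-oxygen bond forms, a carbon-hydrogen bond breaks and a carbon-oxygen bond breaks; the steps of its class, steps that start from two molecules, taken from a public data set and computed anew, all share this pattern of bonds between the same elements. Of a structure only the changing bonds, and which of them have an atom in common, decide on membership; 10 non-hydrogen atoms is the largest member's size.

C3-C6 and O5-H6 form; C6-H6 and C3-O5 break. One partner is ethane: C6 is one of its two carbons and carries H6, two further hydrogens and the methyl group. The other partner is a saturated five-membered ring holding one oxygen and one nitrogen, with a single carbon between them on one side. That carbon is C3, which bears a methyl group and a hydrogen and is bonded to O5 and to the ring nitrogen. O5 has a methylene group as its other neighbour, and that methylene is joined to a carbon carrying an amino group, which closes the ring back to the nitrogen. The drawing fixes the configuration at C3 and at the amino-bearing carbon. At the saddle point the reacting atoms C3, C6, H6 and O5 form a ring of four atoms. In the product the five-membered ring is open, C3 bears the ethyl group built on C6 beside its methyl group, and O5 is a hydroxyl oxygen carrying the former H6.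

Counted from the separated molecules: electronic energies, gas phase, geometries from B3LYP-D3(BJ)/def2-SVP throughout. 68.6 kcal/mol at B3LYP/def2-SVP, 61.1 kcal/mol at B3LYP-D3(BJ)/def2-SVP: this step's barrier moves by -7.5 kcal/mol between the two. For that change the class's median is -5.5 kcal/mol over 72 steps computed alike; eight of ten lie between -7.0 kcal/mol and -4.1 kcal/mol; this step lies under the lower end of that span. What carries over to a next step computed alike is the barrier at B3LYP/def2-SVP plus the class's median, with an allowance of 1.5 kcal/mol, as an estimate of the barrier at B3LYP-D3(BJ)/def2-SVP: the sum lay that near in eight of ten or more of the steps counted. Taken as it is, this step's barrier at B3LYP/def2-SVP misses the one at B3LYP-D3(BJ)/def2-SVP by 7.5 kcal/mol; once the median is added the distance is 2.0 kcal/mol (the sum: 63.1 kcal/mol): outside the allowance. This step belongs to the 72 steps counted.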